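We start from the ring of six reacting atoms at the transition state of this step, `CN(C)[C:4]#[N:2].N[N:5]([NH2:6])[CH3:9]>>CN(C)/[C:4](=[N:2]/[H])[CH3:9].[H]/[N:6]=[N:5]/N`: C4, N2, H6, N6, N5 and C9, in that sequence around the ring. Let us read the two sides as drawn. On the left, C4 carries the dimethylamino group and a triple bond to N2, while N5 carries the methyl carbon C9, an amino group and N6, and N6 carries H6. On the right, C9 is bonded to C4 and the former H6 is bonded to N2. Two bonds form, C9-C4 and H6-N2. Two bonds break, C9-N5 and N6-H6. N5-N6 rises to a double bond, and C4-N2 drops to a double bond. So a methyl group and a hydrogen both pass from one molecule to the other.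

Which atoms take part is plain from the drawing, and the height of the saddle point is what we still have to ask about. The saddle point and the minima on both sides are optimised at B3LYP-D3(BJ)/def2-SVP, and each other level is a single point on those structures. How high is this saddle point at each level? How far apart do the levels put it?

Now to the energies: what follows is electronic energy at B3LYP-D3(BJ)/def2-SVP in the gas phase wherever nothing else is named, with each barrier counted from the separated molecules. The optimised saddle point comes out with a barrier of 57.1 kcal/mol in electronic energy above the separated molecules at B3LYP-D3(BJ)/def2-SVP in the gas phase. The first single point carries a barrier of 71.2 kcal/mol in electronic energy above the separated molecules at M06-2X/def2-TZVP//B3LYP-D3(BJ)/def2-SVP in the gas phase. The second single point carries a barrier of 70.9 kcal/mol in electronic energy above the separated molecules at ωB97M-V/def2-TZVP//B3LYP-D3(BJ)/def2-SVP in the gas phase.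

Now the two sides of the step as separate molecules. On the level of the optimisation, the calculation gives a -21.9 kcal/mol reaction energy in electronic energy between the separate, relaxed molecules of the two sides at B3LYP-D3(BJ)/def2-SVP in the gas phase. The first single point has a -17.7 kcal/mol reaction energy in electronic energy between the separate, relaxed molecules of the two sides at M06-2X/def2-TZVP//B3LYP-D3(BJ)/def2-SVP in the gas phase. The second has a -20.2 kcal/mol reaction energy in electronic energy between the separate, relaxed molecules of the two sides at ωB97M-V/def2-TZVP//B3LYP-D3(BJ)/def2-SVP in the gas phase.

How far, then, does each single point shift the barrier from the level of the geometry? We take the levels in the same sequence. In electronic energy in the gas phase, the change from B3LYP-D3(BJ)/def2-SVP to M06-2X/def2-TZVP//B3LYP-D3(BJ)/def2-SVP raises the barrier, counted from the separated molecules, by 14.1 kcal/mol. For the second single point, in electronic energy in the gas phase, the change from B3LYP-D3(BJ)/def2-SVP to ωB97M-V/def2-TZVP//B3LYP-D3(BJ)/def2-SVP raises the barrier, counted from the separated molecules, by 13.8 kcal/mol.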